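Let's put the step on the board: `CCC[CH2:3][OH:8].CC(C)(F)[CH:7]=[O:9]>>CCC[CH:3]=[O:8].CC(C)(F)[CH2:7][OH:9]`. We begin with the left side. In the alcohol, C3 carries a propyl chain, O8 and H3, and O8 carries H8. In the aldehyde, C7 carries one hydrogen and a carbon bearing a fluorine and two methyl groups, and O9 is double-bonded to C7.

Now we set the right side beside it. H3-C3 breaks and H3-C7 forms. O8-H8 breaks and H8-O9 forms. C3-O8 rises to a double bond, and C7-O9 drops to a single bond. On the right we read a new aldehyde, with the propyl chain on C3, and a new alcohol, with the fluorine-bearing carbon on C7. As drawn, from left to right, this step is an uncatalysed transfer of two hydrogens from an alcohol to a carbonyl group.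

The saddle point and the minima on both sides are optimised at B3LYP-D3(BJ)/def2-SVP, and M06-2X/6-311+G(d,p) and ωB97X-D/def2-TZVP are single points on those geometries. Two things are open for us. How high does the saddle point lie at each of these levels, and how far apart do the numbers stand from one level to the next? The setting, unless another is named: electronic energy, B3LYP-D3(BJ)/def2-SVP, the gas phase, with a barrier measured from the separated molecules.

We take the shifts before the barriers, one at a time. In electronic energy in the gas phase, the change from B3LYP-D3(BJ)/def2-SVP to M06-2X/6-311+G(d,p)//B3LYP-D3(BJ)/def2-SVP raises the barrier, counted from the separated molecules, by 7.8 kcal/mol. Next on our list comes the other single point. In electronic energy in the gas phase, the change from B3LYP-D3(BJ)/def2-SVP to ωB97X-D/def2-TZVP//B3LYP-D3(BJ)/def2-SVP raises the barrier, counted from the separated molecules, by 7.6 kcal/mol.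

With both shifts on the board, we write down the barriers themselves, the geometry's own level heading the row. On the geometries optimised at B3LYP-D3(BJ)/def2-SVP, the saddle point's and those of the minima on both sides, the barrier in electronic energy above the separated molecules in the gas phase comes to 15.5 kcal/mol at B3LYP-D3(BJ)/def2-SVP, 23.3 kcal/mol at M06-2X/6-311+G(d,p) and 23.1 kcal/mol at ωB97X-D/def2-TZVP.

One question remains, on the two ends of the equation: how do the separate molecules on the right lie against those on the left? We go through the levels in the same order. First on the board goes a reaction energy of -5.5 kcal/mol at B3LYP-D3(BJ)/def2-SVP in the gas phase, in electronic energy, between the separate, relaxed molecules of the two sides. Beside it comes a reaction energy of -5.3 kcal/mol at M06-2X/6-311+G(d,p)//B3LYP-D3(BJ)/def2-SVP in the gas phase, in electronic energy, between the separate, relaxed molecules of the two sides. The row closes with a reaction energy of -4.7 kcal/mol at ωB97X-D/def2-TZVP//B3LYP-D3(BJ)/def2-SVP in the gas phase, in electronic energy, between the separate, relaxed molecules of the two sides.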